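Notes to self on one step. The forecaster saw the structures, the bonds that change, the level and the medium, and saw no computed length, charge or energy.

The step as drawn: `C/[CH:6]=[CH:3]\[CH:1](O)[OH:8]>>C[C@H:6]([OH:8])/[CH:3]=[CH:1]/O`.

Reading the left side: C1 carries two hydroxyl groups, and O8 is one of them. C1 is joined to C3, C3 is double-bonded to C6, and C6 bears the methyl group. On the right O8 sits on C6, the other hydroxyl group stays on C1, and the double bond lies between C1 and C3. So C6-O8 forms, C1-O8 breaks, C3-C6 drops to a single bond and C1-C3 rises to a double bond. O8, C1, C3 and C6 are the reacting atoms, a ring of four atoms.

The forecaster pictured a shift of the hydroxyl group across the allyl unit, with the oxygen bridging the two end carbons. It judged a thermal suprafacial shift of this kind to be intrinsically difficult. The forecaster expected the bridged point to look like a loosely bound pair of an allyl cation-like fragment and a hydroxide-like oxygen. It reasoned that considerable charge separation would come with that pair. The hydroxyl group left on C1 was thought to donate into the developing positive charge at C1. The methyl group on C6 was thought to do the same at the other end. The forecaster concluded that these donations should lower the cost of the bridged geometry but leave the orbital problem in place.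

The forecaster reasoned that the two ends should have comparable bond inventories. It expected O8 to sit symmetrically over the allyl unit at the crossing point. A central transition state should be the result. The forecaster expected both carbon-oxygen distances to be clearly stretched there. It expected C1-O8 to stay somewhat shorter than C6-O8 because C1 should carry charge a little better and keep the oxygen closer.

Now the calculation, energies to start with. Barriers are counted from the minimum at the reactant end of the path; unless something else is named they are given in electronic energy, in the gas phase, at ωB97M-V/def2-TZVP//B3LYP-D3(BJ)/def2-SVP. Between the two ends of the path the computed figure is a reaction energy in electronic energy between the minima at the two ends of the path at ωB97M-V/def2-TZVP//B3LYP-D3(BJ)/def2-SVP in the gas phase that comes to 0.7 kcal/mol. Then the climb itself: the calculation gives a barrier in electronic energy above the minimum at the reactant end of the path at ωB97M-V/def2-TZVP//B3LYP-D3(BJ)/def2-SVP in the gas phase that comes to 64.2 kcal/mol. The blind forecast of 42.0 kcal/mol for the barrier in electronic energy above the minimum at the reactant end of the path at ωB97M-V/def2-TZVP//B3LYP-D3(BJ)/def2-SVP in the gas phase came out 22.2 kcal/mol too low.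

Next, the geometry at the two carbon-oxygen bonds. For C1-O8 the optimised structures have C1-O8 measuring 1.41 Å at the reactant end of the path, and then C1-O8 measuring 2.17 Å at the transition state. The forecast of 2.05 Å for C1-O8 came out 0.12 Å too short, which counts as a hit. C6-O8 is the other bond to read, with C6-O8 measuring 1.42 Å at the product end of the path in one optimised structure and C6-O8 measuring 2.17 Å at the transition state in the other. The forecast of 2.15 Å for C6-O8 came out 0.02 Å too short, which counts as a hit.

Bond orders and charges come next. The charges are IAO charges and the bond orders are of Wiberg's kind, in the IAO basis, at B3LYP-D3(BJ)/def2-SVP. The two carbon-oxygen bonds show a bond order of 0.35 for C6-O8 at the transition state and a bond order of 0.34 for C1-O8. The carbon frame between them shows a bond order of 1.49 for C3-C6 and a bond order of 1.35 for C1-C3.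

Now the charges on the reacting atoms. O8 carries -0.53 e on O8 at the reactant end of the path and then -0.75 e on O8 at the transition state. C6 carries -0.11 e on C6 at the reactant end of the path and then 0.06 e on C6 at the transition state. C1 carries 0.28 e on C1 at the reactant end of the path and then 0.22 e on C1 at the transition state.

The remaining question is how far each bond has come. The path runs in one stage. C6-O8 stands at 36% of its change in bond order at the transition state, and C1-O8 stands at 65% of its change in bond order. C1-O8 is further along than C6-O8 at the transition state. For this pair of bonds the calculation reports a synchronicity of 0.71 at the transition state. On average the two forming and breaking bonds stand at 51% of their change in bond order at the transition state. The blind forecast that the transition state would be central holds: the transition state is central.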